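What can be read off the drawings before any energy is asked for? In the diene `[CH2:8]=[CH:6]/[CH:2]=[CH:4]/SC` a methylthio group sits on C4, one end of the four-carbon chain C4, C2, C6, C8, and the other end, C8, is a plain methylene. In the dienophile `[CH2:1]=[CH:7]C(N)=O` the carboxamide group sits on C7, next to the methylene C1. Two bonds form, C8-C1 and C4-C7. In the product `CS[C@@H]1C=CCC[C@@H]1C(N)=O` the sulfur group and the amide stand on neighbouring ring carbons.

How high would a reader without a computer set the climb? The forecaster reasoned that the sulfur group pushes up the diene's highest occupied orbital and that the amide pulls down the dienophile's lowest empty one. It reasoned that such a pair should climb less than the unsubstituted parent pair, yet should stay above a strongly polarised case. For the reaction energy the forecaster argued that trading two pi bonds for two sigma bonds should release much energy, and it expected the adjacent substituents to take a small part back.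

Which number is meant by the barrier has to be fixed before one is quoted: energies are given in electronic energy at ωB97M-V/def2-TZVP//B3LYP-D3(BJ)/def2-SVP in the gas phase, unless something else is named, and a barrier is counted from the separated molecules. At the six-membered endo saddle point the calculation finds a barrier in electronic energy above the separated molecules at ωB97M-V/def2-TZVP//B3LYP-D3(BJ)/def2-SVP in the gas phase that comes to 14.1 kcal/mol. On that quantity, the blind forecast of 15.5 kcal/mol for the barrier in electronic energy above the separated molecules at ωB97M-V/def2-TZVP//B3LYP-D3(BJ)/def2-SVP in the gas phase was 1.4 kcal/mol too high, which counts as a hit. The product side comes out with a reaction energy in electronic energy between the separate, relaxed molecules of the two sides at ωB97M-V/def2-TZVP//B3LYP-D3(BJ)/def2-SVP in the gas phase that comes to -45.9 kcal/mol. The blind forecast of -38.0 kcal/mol for the reaction energy in electronic energy between the separate, relaxed molecules of the two sides at ωB97M-V/def2-TZVP//B3LYP-D3(BJ)/def2-SVP in the gas phase was 7.9 kcal/mol too high.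

What happens to the same saddle point when the kind of energy is changed? With zero-point energy one gets a barrier in electronic energy with zero-point energy above the separated molecules at ωB97M-V/def2-TZVP//B3LYP-D3(BJ)/def2-SVP in the gas phase that comes to 16.7 kcal/mol, and the thermal terms lead to a barrier in enthalpy above the separated molecules at ωB97M-V/def2-TZVP//B3LYP-D3(BJ)/def2-SVP in the gas phase that comes to 15.4 kcal/mol. The free energy is another matter, with a barrier in free energy (harmonic, 1 atm) above the separated molecules at ωB97M-V/def2-TZVP//B3LYP-D3(BJ)/def2-SVP in the gas phase that comes to 31.5 kcal/mol. Does the handling of the soft vibrations count? It yields a barrier in free energy (low modes after Grimme, 1 atm) above the separated molecules at ωB97M-V/def2-TZVP//B3LYP-D3(BJ)/def2-SVP in the gas phase that comes to 31.4 kcal/mol. The standard state of a free energy for dissolved species is a fixed concentration of one mole per litre in place of a fixed gas pressure. Referred to it, the result is a barrier in free energy (harmonic, 1 M) above the separated molecules at ωB97M-V/def2-TZVP//B3LYP-D3(BJ)/def2-SVP in the gas phase that comes to 29.6 kcal/mol.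

And if the method is changed while the structures stay? Then on the geometries optimised at B3LYP-D3(BJ)/def2-SVP, the saddle point's and those of the minima on both sides, the barrier in electronic energy above the separated molecules in the gas phase comes to 6.2 kcal/mol at B3LYP-D3(BJ)/def2-SVP, 18.9 kcal/mol at B3LYP/6-31G(d), 4.3 kcal/mol at PBE0-D3(BJ)/def2-SVP, 10.7 kcal/mol at ωB97X-D/def2-SVP and 14.1 kcal/mol at ωB97M-V/def2-TZVP. What does a surrounding medium do? In the first model, going from the gas phase to the SMD (solvation model based on density) continuum model of toluene at B3LYP-D3(BJ)/def2-SVP, in electronic energy, moves the barrier, counted from the separated molecules, by 1.0 kcal/mol, which counts as about the same. In the second, going from the gas phase to the SMD (solvation model based on density) continuum model of acetonitrile at B3LYP-D3(BJ)/def2-SVP, in electronic energy, raises the barrier, counted from the separated molecules, by 1.6 kcal/mol.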